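Look at the board with me: `c1(/[CH:2]=[CH:7]/C(N2CC[C@H](C2)c2ccccc2OC)=O)ccc(NC(C)=O)cc1.[CH:6]1=[CH:9]C[CH:1]=[CH:4]1>>C1[C@@H](c2c(OC)cccc2)CN(C1)C(=O)[C@@H:7]1[C@@H:2](c2ccc(cc2)NC(=O)C)[C@H:1]2[CH:4]=[CH:6][C@@H:9]1C2`. The bonds you have to make are C2-C1 and C7-C9. Is there a bond you have to break outright? Read both sides and you find none: the atoms joined in the old double bonds stay joined. What changes among those pairs is the kind of bond. C7-C2 falls to a single bond. C1-C4 falls to a single bond, and so does C6-C9. C4-C6 becomes double. In kind, the step is a Diels-Alder reaction.

Now look at what sits on the reacting atoms. C7 carries the amide carbonyl. The amide nitrogen sits in a five-membered ring that bears a methoxyphenyl group. C2 carries a benzene ring with an acetylamino group opposite the point of attachment. C1 and C9 each carry one hydrogen, and a methylene group links them in the cyclopentadiene. In the product, that methylene group bridges C1 and C9. The two ends of the substrate's alkene bear unlike groups, while C1 and C9 bear like ones.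

That leaves you three things to ask. Are the new bonds equally long at the saddle point? How much double-bond character do the old bonds keep there? Which partner hands over electrons?

Take the lengths. C7-C9 at the saddle, 2.22 Å, is longer than C2-C1, 2.18 Å. In the product you find C2-C1 of length 1.57 Å at the end of the path and C7-C9 at 1.57 Å at the path's product end.

Next, the bonding itself. Charges and Wiberg bond orders stem from GFN2-xTB. For the new bonds you read C2-C1 with a bond order of 0.32 at the transition state and C7-C9 with a bond order of 0.31. The substrate's alkene shows C7-C2 with a bond order of 1.44. In the cyclopentadiene you see C1-C4 with a bond order of 1.46 and C6-C9 with a bond order of 1.47. Between those two bonds lies C4-C6 with a bond order of 1.40.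

And the electrons? The cyclopentadiene has given up electron density at the transition state, and the substrate has taken up electron density at the transition state.

Only now do you turn to energy. How high is the climb?

Geometries and energies were produced by the neural network potential OrbMol v2. The potential imitates ωB97M-V/def2-TZVPD. Geometries and energies both include a correction from a small network taught on related steps at the potential's target DFT level. Counting starts at the separate molecules, with gas-phase electronic energy. This step has a barrier that comes to 12.8 kcal/mol. And where does it finish? For the whole step you have a -27.4 kcal/mol reaction energy between the separated, relaxed molecules of both sides. One starting conformer stands behind the barrier. The carbonyl group on the alkene lies away from the diene (exo), and the other approach is not told here.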